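Let us begin with what the forecaster could see, and what it could not. It saw the structures, the list of bonds that change, the level and the medium; it saw no number from the calculation. We put the same drawing on the board: `c1(N(C(=O)c2c[n:5]c3c(cccc3c2O)SC)C)ccccc1.c1cc([CH2:2][Br:6])ccc1F>>c1cccc(c1)N(C)C(c1c[n+:5](c2c(SC)cccc2c1O)[CH2:2]c1ccc(F)cc1)=O.[Br-:6]`.

In kind, the step is a halide displacement at carbon by a pyridine-type nitrogen.

In the drawing N5 is the ring nitrogen of the substrate, and C2 is the methylene carbon of the fluorobenzyl bromide, bonded to Br6. N5-C2 forms and C2-Br6 breaks. The product side has a formal positive charge on N5 beside a bromide anion.

The forecaster reasoned that two neutral partners would form a pair of charges with nothing to stabilise them. It expected the ring on C2 to lower the barrier because that ring would spread charge at the carbon under exchange. It thought the hydroxy group could donate electron density and help the nitrogen carry positive charge. The forecaster argued that the methylthio group next to the ring nitrogen would obstruct the approaching C2 and raise the barrier. It expected contacts between the partners to be partly lost at the saddle point, and that loss should add to the barrier. It expected C2-Br6 to be strongly stretched at the transition state because the departing bromide should carry much of the negative charge. It expected N5-C2 to remain clearly longer than its final length, and it reasoned that the same methylthio group would keep that bond long.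

Now we turn to the calculation.

OrbMol v2 (a neural network potential) yielded both geometries and energies.

Before any energy goes on the board, values are gas-phase electronic energy, measured from the partners' complex, if nothing else is said.

How high is the climb? The computation gives a barrier of 38.9 kcal/mol. The barrier rests on one starting conformer.

The blind forecast of 26.0 kcal/mol for the barrier lies 12.9 kcal/mol under the calculated value.

Next we look at the geometry around the reacting carbon. The three reacting atoms show N5-C2-Br6 at 165° in the transition structure. For the numbers on how far each bond has changed, GFN2-xTB gave both the charges and the Wiberg bond orders. We write down N5-C2 with a bond order of 0.43 at the saddle point and C2-Br6 with a bond order of 0.36.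

Now the lengths, with the bond to bromine on the left of the board. The optimised reactant has C2-Br6 at 1.96 Å in the path's first minimum, and the saddle point has a C2-Br6 length of 2.68 Å at the transition state.

The guess of 2.50 Å for C2-Br6 is 0.18 Å shorter than the calculated value.

We turn to the new bond on the right of the board. The optimised product has an N5-C2 distance of 1.49 Å at the product end, and the saddle point has an N5-C2 length of 1.93 Å in the transition state.

The forecast of 2.08 Å for N5-C2 is 0.15 Å longer than the calculated value. The potential stands in for ωB97M-V with def2-TZVPD.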